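`F/[CH:3]=[CH:1]/[CH:6]=[CH2:9].O=C/[CH:7]=[CH:5]/C(F)(F)F`

As drawn, both reactions start from the same diene, `F/[CH:3]=[CH:1]/[CH:6]=[CH2:9]`, with fluorine on its end carbon C3 and a methylene group at its other end, C9. Its partner is an alkene with an aldehyde group on C7. The other alkene carbon, C5, carries a trifluoromethyl group in `O=C/[CH:7]=[CH:5]/C(F)(F)F` and a methoxy group in `CO/[CH:5]=[CH:7]/C=O`. C9-C5 and C3-C7 form. At the transition state the reacting atoms make a ring of six atoms; in both members the approach is exo and the aldehyde's carbonyl group is s-cis to the C5-C7 double bond. The group that varies sits directly on C5, an atom that gains a bond, and the aldehyde on C7 is common to both.

From these structures the forecaster reasoned that the diene would donate into the empty orbital of the conjugated aldehyde. It expected the methoxy group to push lone-pair density through the double bond onto the carbonyl, which would raise the accepting orbital. The trifluoromethyl group should do the opposite and lower that orbital by inductive withdrawal. The forecaster concluded that the trifluoromethyl member would have the lower barrier, and it guessed a definite size for the gap.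

Barriers are counted from the separated molecules; unless something else is named they are given in electronic energy, in the gas phase, at ωB97M-V/def2-TZVP//B3LYP-D3(BJ)/def2-SVP. The blind forecast that the trifluoromethyl member would have the lower barrier holds: the barrier in electronic energy above the separated molecules at ωB97M-V/def2-TZVP//B3LYP-D3(BJ)/def2-SVP in the gas phase for the trifluoromethyl member, 13.8 kcal/mol, is lower than that for the methoxy member, 24.1 kcal/mol. As to the size of the separation, the blind forecast of 4.0 kcal/mol for the gap by which the trifluoromethyl member would lie below the other, both barriers taken in electronic energy above the separated molecules at ωB97M-V/def2-TZVP//B3LYP-D3(BJ)/def2-SVP in the gas phase, came out 6.3 kcal/mol too small. In the calculation, the barrier in electronic energy above the separated molecules at ωB97M-V/def2-TZVP//B3LYP-D3(BJ)/def2-SVP in the gas phase of the methoxy member lies 10.3 kcal/mol above that of the trifluoromethyl member.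

Each member's transition state can now be read bond by bond. The bond orders are of Wiberg's kind, in the IAO basis and the charges are IAO charges, at B3LYP-D3(BJ)/def2-SVP. The varied group stands on C5. The bond to ask about next is C9-C5. For this bond, the share of its change in bond order that C9-C5 has made at the transition state of the trifluoromethyl member, 43%, is smaller than that at the transition state of the methoxy member, 52%. Within each member, C9-C5 is further along than C3-C7 at the transition state of the trifluoromethyl member, and at the transition state of the methoxy member, C3-C7 is less advanced than C9-C5. Then the diene's two ends and the second new bond: the two members are about the same in the share of its change in bond order that C3-C7 has made, the charge on C9 and the charge on C3, all at the transition state. As for the position on the path, the transition state is early in both members. At the end of the step, the reaction energy in electronic energy between the separate, relaxed molecules of the two sides at ωB97M-V/def2-TZVP//B3LYP-D3(BJ)/def2-SVP in the gas phase for the trifluoromethyl member, -48.5 kcal/mol, is lower than that for the methoxy member, -38.5 kcal/mol.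

Back at the transition state, the carbon bearing the varied group is next: the charge on C5 at the transition state of the methoxy member, 0.11 e, is more positive than that at the transition state of the trifluoromethyl member, -0.15 e. Then the alkene carbon bearing the aldehyde: the charge on C7 at the transition state of the methoxy member, -0.27 e, is more negative than that at the transition state of the trifluoromethyl member, -0.22 e.

Does the charge on C7 at the transition state go along with the barrier here?

In this pair the lower barrier in electronic energy above the separated molecules at ωB97M-V/def2-TZVP//B3LYP-D3(BJ)/def2-SVP in the gas phase goes with the less negative charge on C7 at the transition state.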